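What sits on the reacting atoms in `COC(=O)[C:1]#[N+:8][N-:5]C.[CH2:2]=[O:3]>>COC(=O)[C:1]1=[N:8][N:5](C)[CH2:2][O:3]1`? C1 carries a methyl ester group, attached through the carbonyl carbon of the ester, and a triple bond to N8. N8 has a formal positive charge, and its two neighbours are C1 and N5. N5 has a formal negative charge and carries a methyl group. In the other molecule, formaldehyde, C2 carries two hydrogens and a double bond to O3, and O3 has no further substituent.

As drawn, from left to right, this step is a 1,3-dipolar cycloaddition of a nitrile imine to a carbonyl group.

Which atoms of the two molecules meet? C1 and N5 are the two ends of the chain of three atoms in the first molecule, and C2 and O3 are the two ends of the double bond in the other. The labels pair them like this: C1 meets O3, and N5 meets C2. Two bonds form, C1-O3 and N5-C2. At the transition state, C1, N8, N5, C2 and O3 stand in a ring of five atoms.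

What becomes of the multiple bonds? C1-N8 is triple in the reactant as drawn and double in the product. O3-C2 drops to a single bond. Nothing is drawn as breaking away, and every atom of both reactants stands in the product.

What does the product contain that is new? `COC(=O)[C:1]1=[N:8][N:5](C)[CH2:2][O:3]1` is drawn as a ring of five atoms with no formal charges. In it, C1 bears the ester group and O3, N5 bears its methyl group and C2, and C2 is a methylene group joined to N5 and O3.

Barriers from the separated molecules, in electronic energy, in the gas phase, on geometries optimised at B3LYP-D3(BJ)/def2-SVP. At B3LYP-D3(BJ)/def2-SVP this step's barrier is 2.1 kcal/mol, at B3LYP-D3(BJ)/def2-TZVP 4.9 kcal/mol: a move by +2.8 kcal/mol. The 39 steps of its class computed alike show +2.9 kcal/mol in the median for that change, eight of ten between +2.4 kcal/mol and +4.7 kcal/mol: this step lies inside that span. What to allow for on a next step of this class computed alike: 1.8 kcal/mol around the barrier at B3LYP-D3(BJ)/def2-SVP with the class's median added, as in eight of ten or more of these steps. This step's own sum, 5.0 kcal/mol, misses its barrier at B3LYP-D3(BJ)/def2-TZVP by 0.1 kcal/mol: within the allowance; with nothing added the two barriers lie 2.8 kcal/mol apart; this step is one of the 39 steps counted.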